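`C1COC([CH2:4][OH:8])O1.C1CC1[N:7]=[CH2:3]>>C1COC([CH:4]=[O:8])O1.C1CC1[NH:7][CH3:3]`

`CCC[CH2:4][OH:8].C1CC1[N:7]=[CH2:3]>>CCC[CH:4]=[O:8].C1CC1[NH:7][CH3:3]`

One class holds both reactions shown: taken from left to right as drawn, either one is an uncatalysed transfer of two hydrogens from an alcohol to an imine.

The single change between the two structures is the group on C4: a 1,3-dioxolan-2-yl ring in the 1,3-dioxolan-2-yl member, a propyl chain in the propyl member. On the left-hand side of each reaction stand a primary alcohol, in which C4 bears the hydroxyl group O8-H8 and the hydrogen H4 alongside a second hydrogen, and an imine, in which C3 is doubly bonded to N7 and a cyclopropyl ring sits on N7. On the right-hand side stand an aldehyde, with C4 doubly bonded to O8, and a secondary amine, with N7 carrying the former H8 and the cyclopropyl ring and with C3 as a methyl group. The right-hand side has two bonds that the left-hand side lacks, H4-C3 and H8-N7, while H4-C4 and O8-H8 are gone. C4-O8 rises to a double bond and C3-N7 drops to a single bond. On both sides the changed group sits directly on C4, one of the atoms whose bonds change: on the alcohol carbon at the left, on the aldehyde carbon at the right. In the 1,3-dioxolan-2-yl member the atom bonded to C4 is the carbon between the two oxygens of a five-membered ring; in the propyl member it is the end carbon of a three-carbon chain.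

What is compared throughout is the reaction energy at B3LYP-D3(BJ)/def2-SVP in the gas phase; structures are not part of the comparison: reactants and products are those of B3LYP-D3(BJ)/def2-SVP, and so are the harmonic frequencies; two reaction energies within 1.0 kcal/mol of each other are too close to call; otherwise the more negative one is named as the lower; one definition serves both members: right-hand side less left-hand side, taken between the separate, relaxed molecules of the two sides; free energy is meant at 298.15 K, with each molecule as an ideal gas at 1 atm.

In electronic energy the 1,3-dioxolan-2-yl member shows a reaction energy of -0.6 kcal/mol, the propyl member one of -9.2 kcal/mol: the propyl member is lower in reaction energy by 8.6 kcal/mol.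

The reaction energies in free energy are -1.6 kcal/mol (the 1,3-dioxolan-2-yl member) and -9.8 kcal/mol (the propyl member); the two differ by 8.2 kcal/mol, with the propyl member the lower.

On paper, the propyl member's reaction forwards and the 1,3-dioxolan-2-yl member's backwards add up to an exchange, whose energy is the propyl member's reaction energy less the 1,3-dioxolan-2-yl member's.

The shifts from electronic energy to free energy are -1.0 kcal/mol (the 1,3-dioxolan-2-yl member) and -0.6 kcal/mol (the propyl member): the difference goes from -8.6 kcal/mol to -8.2 kcal/mol, a change of 0.4 kcal/mol.

In this class, where 133 pairs of 123 reactions are counted, a reaction energy shifts by 0.5 kcal/mol in the median, a difference by 0.3 kcal/mol (sizes only); eight in ten differences change by 0.8 kcal/mol at most; of 91 pairs with a lower member in electronic energy, that member is still the lower in free energy in 87, the other one in none, and the call is too close in 4; this pair is part of that count.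

If a further pair from the class is to be judged, the difference in electronic energy is kept as the estimate in free energy, with 0.8 kcal/mol either way covering eight cases out of ten; of the 91 ranked pairs the ranking survives in 87; one reaction energy alone shifts by 0.5 kcal/mol in the median, more than the 0.3 kcal/mol of a difference but short of double; the counts compare one setting with the other and give no verdict on the harmonic treatment.

For this pair the rule is off by 0.4 kcal/mol, a miss within the 0.8 kcal/mol that covers eight pairs in ten; the propyl member stays the lower member, in electronic energy and in free energy.

How often such an estimate holds was counted on some computed cases of the class; for further cases it may hold less often.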